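How does the oxygen get from this peracid onto the sulfur, and where along that path does the top of the barrier lie?

Let us begin with what is drawn: `C[S:5]CCC1CC1.FC(F)(F)[C:2](=[O:1])[O:9][OH:8]>>C[S@:5](CCC1CC1)=[O:8].FC(F)(F)[C:2]([OH:1])=[O:9]`. On the left, S5 carries a methyl group and a chain of two methylene carbons, and that chain ends in a cyclopropane ring. In the partner, C2 carries the trifluoromethyl group, the doubly bonded O1 and the singly bonded O9. O9 is joined to O8, and O8 holds H8. Now compare the two sides of the arrow. On the right, O8 sits on S5 and the former H8 sits on O1, so two bonds form, S5-O8 and H8-O1, and two break, O8-H8 and O8-O9.

The step drawn here, read from left to right, is an oxidation of a sulfide or thiophene at sulfur by a peracid. The barrier is computed for the neutral sulfide and the neutral peracid in the gas phase, so it gives no rate, and this step alone does not show how a sulfide compares with its sulfoxide.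

Before any numbers, consider what one might reason from these structures. The forecaster pictured the lone pair of S5 attacking O8. The forecaster expected the trifluoromethyl group to make the peracid strongly electrophilic and to lower the barrier. The transfer should be strongly exothermic, so the transition state should lie early. H8 was expected to stay on O8 until the oxygen transfer was essentially complete. The forecaster pictured a path in two stages: S5-O8 would change first and O8-H8 would follow.

Now we can follow the path from the reactant end. Here the level is B3LYP-D3(BJ)/def2-SVP in the gas phase, energies are told in electronic energy and a barrier is measured from the complex of the two partners, save where something else is named. Bond orders are Wiberg bond orders in the IAO basis and charges are IAO charges.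

Where does the transition state lie? The transition state comes at 17% of the stretch of the path in which the bonds change. The blind forecast that the transition state would be early holds: judged by how far the bond changes have come at the transition state, 15% on average (under 40% early, over 60% late), the transition state is early; the per cent of the stretch says where it lies on the way, which is another measure.

How high is that saddle point? The calculation gives a 12.9 kcal/mol barrier in electronic energy above the complex of the two partners at ωB97M-V/def2-TZVP//B3LYP-D3(BJ)/def2-SVP in the gas phase. On the path itself, the climb comes out as a 7.9 kcal/mol barrier in electronic energy above the complex of the two partners at B3LYP-D3(BJ)/def2-SVP in the gas phase. The blind forecast of 12.0 kcal/mol for the barrier in electronic energy above the complex of the two partners at B3LYP-D3(BJ)/def2-SVP in the gas phase was 4.1 kcal/mol too high.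

Now watch S5-O8 and O8-O9: at 26% of the stretch of the path in which the bonds change, the electronic energy at B3LYP-D3(BJ)/def2-SVP in the gas phase is 7.4 kcal/mol above the complex of the two partners, with S5-O8 at 2.22 Å (bond order 0.43), H8-O1 at 1.89 Å (0.07), O8-H8 at 0.99 Å (0.78), O8-O9 at 1.80 Å (0.51). Then turn to H8, which stands between O8 and O1: at 97% of that stretch the energy is -19.0 kcal/mol, with S5-O8 at 1.58 Å (bond order 1.04), H8-O1 at 1.27 Å (0.47), O8-H8 at 1.32 Å (0.37), O8-O9 at 2.42 Å (0.01). From the point at 97% of that stretch the energy has 29.1 kcal/mol yet to fall to the minimum at the product end of the path. The step comes with a reaction energy of -48.1 kcal/mol in electronic energy between the minima at the two ends of the path at B3LYP-D3(BJ)/def2-SVP in the gas phase.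

Do the bonds change together or one after the other? The blind forecast that S5-O8 would change before O8-H8 along the path holds: along the path O8-H8 lags behind S5-O8. For the two bonds at H8, along the path H8-O1 and O8-H8 change together. On the peroxide side, O8-O9 has made half of its change by 28% of the stretch of the path in which the bonds change. As for the shape of the path, the blind forecast that the path would run in two stages does not hold: the path has a single stage. The def2-SVP basis is too small for the bonds of oxidised sulfur. For steps of this kind the more reliable ωB97M-V/def2-TZVP puts the reaction energy about 10 kcal/mol lower than B3LYP-D3(BJ)/def2-SVP does, which would make it about -58 kcal/mol for this step.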